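`CC(=O)O[CH2:1][C:9]1([N+:4](C)(C)[O-:6])CCC1`

Let us start with what sits around the reacting atoms. The reactant holds a four-membered carbon ring. One ring carbon, C9, also carries the nitrogen N4, which bears a positive formal charge, two methyl groups and the negatively charged oxygen O6. Next door stands C1, with the acetoxy group and the hydrogen H1. We write the whole change on the board: `CC(=O)O[CH2:1][C:9]1([N+:4](C)(C)[O-:6])CCC1>>CC(=O)O[CH:1]=[C:9]1CCC1.C[N:4](C)[OH:6]`.

As drawn, from left to right, this step is a Cope elimination.

Reading across the arrow, H1-O6 forms, while H1-C1 and C9-N4 break. C1-C9 rises to a double bond, and the nitrogen leaves as a neutral hydroxylamine.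

What might we make of the climb from the structures alone? The forecaster reasoned that losing the nitrogen group would relieve the quaternary carbon C9 and lower the barrier a little. It reasoned that the acetoxy oxygen on C1 would feed the growing double bond. A double bond leaving the four-membered ring should cost energy and push the barrier up. The forecaster judged that these effects would roughly balance. The forecaster reasoned that a charged reactant going to two neutral molecules should release energy overall. Relief at C9 should add to that release, and the double bond on the ring should subtract from it.

Let us agree on our terms: energies are given in electronic energy at ωB97M-V/def2-TZVP//B3LYP-D3(BJ)/def2-SVP in the gas phase and a barrier is counted from the reactant at its lowest located minimum, unless something else is named.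

The calculation finds a barrier of 31.2 kcal/mol in electronic energy above the reactant at its lowest located minimum at ωB97M-V/def2-TZVP//B3LYP-D3(BJ)/def2-SVP in the gas phase. On the height of the climb, the blind forecast of 26.0 kcal/mol for the barrier in electronic energy above the reactant at its lowest located minimum at ωB97M-V/def2-TZVP//B3LYP-D3(BJ)/def2-SVP in the gas phase turned out 5.2 kcal/mol too low.

Now we step through the kinds of energy at this one saddle point. The vibrational correction brings us to a barrier of 26.4 kcal/mol in electronic energy with zero-point energy above the reactant at its lowest located minimum at ωB97M-V/def2-TZVP//B3LYP-D3(BJ)/def2-SVP in the gas phase. Next comes a barrier of 26.7 kcal/mol in enthalpy above the reactant at its lowest located minimum at ωB97M-V/def2-TZVP//B3LYP-D3(BJ)/def2-SVP in the gas phase.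

The free energy of activation is the difference in Gibbs free energy between the saddle point and the reactant, the quantity that enters the rate of the step.

For that quantity we write a barrier of 25.8 kcal/mol in free energy (harmonic, 1 atm) above the reactant at its lowest located minimum at ωB97M-V/def2-TZVP//B3LYP-D3(BJ)/def2-SVP in the gas phase. Another treatment of the soft vibrations gives a barrier of 25.9 kcal/mol in free energy (low modes after Grimme, 1 atm) above the reactant at its lowest located minimum at ωB97M-V/def2-TZVP//B3LYP-D3(BJ)/def2-SVP in the gas phase. A change of standard state gives a barrier of 25.8 kcal/mol in free energy (harmonic, 1 M) above the reactant at its lowest located minimum at ωB97M-V/def2-TZVP//B3LYP-D3(BJ)/def2-SVP in the gas phase. With both changes in place we have a barrier of 25.9 kcal/mol in free energy (low modes after Grimme, 1 M) above the reactant at its lowest located minimum at ωB97M-V/def2-TZVP//B3LYP-D3(BJ)/def2-SVP in the gas phase.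

Where does the count begin? The minimum at the reactant end of the path is a starting point of its own, and from there we find a barrier of 29.3 kcal/mol in electronic energy above the minimum at the reactant end of the path at ωB97M-V/def2-TZVP//B3LYP-D3(BJ)/def2-SVP in the gas phase.

Where does the step lead? The path ends with a 3.1 kcal/mol reaction energy in electronic energy between the minima at the two ends of the path at ωB97M-V/def2-TZVP//B3LYP-D3(BJ)/def2-SVP in the gas phase. We also have a -1.1 kcal/mol reaction energy in electronic energy between the minima at the two ends of the path at B3LYP-D3(BJ)/def2-SVP in the gas phase. The separated products come with a 10.0 kcal/mol reaction energy in electronic energy between the separate, relaxed molecules of the two sides at ωB97M-V/def2-TZVP//B3LYP-D3(BJ)/def2-SVP in the gas phase. The blind forecast of -12.0 kcal/mol for the reaction energy in electronic energy between the separate, relaxed molecules of the two sides at ωB97M-V/def2-TZVP//B3LYP-D3(BJ)/def2-SVP in the gas phase turned out 22.0 kcal/mol too low.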